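Start with what the drawing settles and nothing beyond it. The reaction is `CC(C)/[CH:8]=[S+:9]/[O-:6].Brc1ccc([CH:7]=[CH2:2])cc1>>CC(C)[C@H:8]1[S:9][O:6][C@@H:7](c2ccc(Br)cc2)[CH2:2]1`. The dipole `CC(C)/[CH:8]=[S+:9]/[O-:6]` carries an isopropyl group on C8, with S9 in the middle and O6 at its other end. In the alkene `[CH2:2]=[CH:7]c1ccc(Br)cc1`, C2 is a bare methylene end and C7 bears the 4-bromophenyl group. The other member has the same dipole and the alkene `[CH2:2]=[CH:7]C1CC1`, where C7 bears a cyclopropyl group. Two bonds form, C8-C2 and O6-C7, and a ring of five atoms closes. The one change sits directly on C7, an atom that gains a bond.

What can be said of its effect before any energy is known? From the structures one would expect the aryl ring to conjugate with the alkene and to spread any charge or spin that develops at C7. The forecaster reasoned that the para bromine would add mild withdrawal. The forecaster judged that a cyclopropyl group would conjugate only weakly and would behave like a simple alkyl group. It expected the 4-bromophenyl member to have the lower barrier, and it guessed a size for the gap.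

What follows is electronic energy at ωB97M-V/def2-TZVP on geometries from B3LYP-D3(BJ)/def2-SVP in the gas phase wherever nothing else is named, with each barrier counted from the separated molecules. The members are compared by their endo transition states, and the exo ones are left out. The blind forecast that the 4-bromophenyl member would have the lower barrier holds: the barrier in electronic energy above the separated molecules at ωB97M-V/def2-TZVP//B3LYP-D3(BJ)/def2-SVP in the gas phase for the 4-bromophenyl member, 15.5 kcal/mol, is lower than that for the cyclopropyl member, 20.1 kcal/mol. How wide is the gap between the two? The barrier in electronic energy above the separated molecules at ωB97M-V/def2-TZVP//B3LYP-D3(BJ)/def2-SVP in the gas phase of the 4-bromophenyl member lies 4.6 kcal/mol below that of the cyclopropyl member. The blind forecast of 2.5 kcal/mol for the gap by which the 4-bromophenyl member would lie below the other, both barriers taken in electronic energy above the separated molecules at ωB97M-V/def2-TZVP//B3LYP-D3(BJ)/def2-SVP in the gas phase, came out 2.1 kcal/mol too small.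

A barrier alone tells nothing about the structures at the saddle points, and those have to be looked at. The group stands on C7. The bond to look at next is O6-C7. How long is it in each member? O6-C7 at the transition state of the 4-bromophenyl member, 2.48 Å, is longer than that bond at the transition state of the cyclopropyl member, 2.34 Å. A distance still leaves open how much of the new bond exists there. By bond order is meant the Wiberg bond order in the IAO basis, at B3LYP-D3(BJ)/def2-SVP. On that measure, the share of its change in bond order that O6-C7 has made at the transition state of the cyclopropyl member, 28%, is larger than that at the transition state of the 4-bromophenyl member, 20%.

Then the bond at the methylene end: does C8-C2 differ as well? The two members are about the same in the C8-C2 distance and the share of its change in bond order that C8-C2 has made, all at the transition state. Inside each member, which of the two forming bonds has come further? C8-C2 is further along than O6-C7 at the transition state of the 4-bromophenyl member, and at the transition state of the cyclopropyl member, O6-C7 is less advanced than C8-C2. Where on the path do these structures stand? The transition state is early in both members.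

Where does the step end, once the ring has closed? The reaction energy in electronic energy between the separate, relaxed molecules of the two sides at ωB97M-V/def2-TZVP//B3LYP-D3(BJ)/def2-SVP in the gas phase for the cyclopropyl member, -37.3 kcal/mol, is lower than that for the 4-bromophenyl member, -35.8 kcal/mol. One check remains on the barriers themselves: the barrier in electronic energy above the separated molecules at B3LYP-D3(BJ)/def2-SVP in the gas phase for the cyclopropyl member, 8.1 kcal/mol, is higher than that for the 4-bromophenyl member, 3.9 kcal/mol.

And the O6-C7 distance at the transition state, does it go along with the barrier?

In this pair the lower barrier in electronic energy above the separated molecules at ωB97M-V/def2-TZVP//B3LYP-D3(BJ)/def2-SVP in the gas phase goes with the longer O6-C7 distance at the transition state.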